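`COC(=O)C[C:6]#[N+:7][S-:3].C=CC[CH:2]=[CH2:4]`

Bonds to make, by label: C6-C2 and S3-C4, both new on the product side of `COC(=O)C[C:6]#[N+:7][S-:3].C=CC[CH:2]=[CH2:4]>>C=CC[C@@H:2]1[C:6](CC(=O)OC)=[N:7][S:3][CH2:4]1`. As drawn, from left to right, this step is a 1,3-dipolar cycloaddition of a nitrile sulfide to an alkene. Left side first. One reactant is a short chain ending in the dipole: C6 is triple-bonded to N7, N7 carries the formal plus, and S3, bonded to N7 alone, carries the formal minus. C6 has one further substituent, a methylene bearing the methyl ester group. The other reactant is a diene, two vinyl groups joined through one methylene, and C2-C4 is the double bond that reacts. C4 is the methylene end of that double bond, and C2 carries one hydrogen and the allyl group. On the right stands a neutral five-membered ring with one sulfur and one nitrogen in it. The ring runs C2, C6, N7, S3, C4 and back to C2. Nothing on the drawing is broken outright. C2-C4 drops to a single bond. C6-N7, triple on the left, is drawn double on the right, and both formal charges are gone. S3 now has N7 and C4 as its neighbours. C2 is a stereocentre in the product, drawn as one configuration. The comparison is of electronic energies in the gas phase; the two levels differ in how the energy is computed, not in the structures: the geometries are those of B3LYP-D3(BJ)/def2-SVP; a reaction energy is the difference between the separate, relaxed molecules of the two sides. This step's reaction energy reads -37.6 kcal/mol at B3LYP/def2-SVP and -48.8 kcal/mol at B3LYP-D3(BJ)/def2-SVP: the reaction energy shifts by -11.2 kcal/mol. In this class, with 792 steps counted, the median shift is -10.1 kcal/mol and eight of ten fall between -11.9 kcal/mol and -8.1 kcal/mol; this step, one of those counted, lies inside that span. On a further step of the class, the estimate of the reaction energy at B3LYP-D3(BJ)/def2-SVP is the value at B3LYP/def2-SVP less 10.1 kcal/mol; 2.0 kcal/mol is the margin (how far that span reaches from its median); the margin tells how well the one level can stand in for the other in this class, not how accurate either is. For this step the rule yields -37.6 kcal/mol less 10.1 kcal/mol, that is -47.7 kcal/mol; the value computed at B3LYP-D3(BJ)/def2-SVP is -48.8 kcal/mol, a gap of 1.1 kcal/mol, inside the margin.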